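`C[C:7](O/[C:9](N)=[CH:6]/C)=[O:3]`

The ring in which the bonds change holds four atoms at the saddle point, C7, C9, C6 and O3, and it belongs to this reaction: `C[C:7](O/[C:9](N)=[CH:6]/C)=[O:3]>>C[C:7]12O[C:9]1(N)[CH:6](C)[O:3]2`. The steps of one class all share one pattern of changing bonds between the same elements; in this step a carbon-carbon bond forms, a carbon-oxygen bond forms, a carbon-carbon double bond becomes a single bond and a carbon-oxygen double bond becomes a single bond; the members are steps that start from one molecule, taken from a public data set and computed anew. Of a structure only the changing bonds, and which of them have an atom in common, decide on membership; 9 non-hydrogen atoms is the largest member's size.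

The reactant is one open-chain molecule with an acetyl group on oxygen. C7 is the carbonyl carbon of that acetyl group: it bears a methyl group, the double-bonded O3 and the ester oxygen. The ester oxygen links C7 to C9. C9 is one end of a carbon-carbon double bond and also bears an amino group. C6 is the other end of that double bond, and it bears a methyl group and one hydrogen. In this step C7-C9 forms, a new bond between the carbonyl carbon and the alkene carbon that holds the ester oxygen. C6-O3 forms as well, joining the carbonyl oxygen to the alkene carbon that holds the methyl group. C9-C6 drops to a single bond, and C7-O3 drops to a single bond. The product has two new rings that share C7-C9: a three-membered ring of C7, C9 and the ester oxygen, and a four-membered ring of C7, C9, C6 and O3. C7 is a ring-fusion carbon with a methyl group, C9 is a ring-fusion carbon with an amino group, C6 is a ring carbon with a methyl group and a hydrogen, and O3 is a ring oxygen between C7 and C6.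

Measured from the minimum at the reactant end of the path, the two barriers share one level, B3LYP-D3(BJ)/def2-SVP in the gas phase, which also gave geometries and harmonic frequencies; in this class one molecule passes through the saddle point. At absolute zero the vibrations still hold energy, the zero-point energy; its change up to the saddle point corrects the electronic barrier. The electronic barrier of this step, 82.1 kcal/mol, becomes 80.1 kcal/mol with zero-point energy: the correction amounts to -2.0 kcal/mol. Counted over 107 of the class's steps, the correction has a median of -1.6 kcal/mol; the middle four fifths reach from -2.5 kcal/mol to -1.0 kcal/mol; the step told here lies inside that range. To estimate a further step of this class, take 1.6 kcal/mol off its electronic barrier and expect to be within 0.9 kcal/mol, as for at least four in five counted steps. On this step the rule predicts 80.5 kcal/mol, the calculation finds 80.1 kcal/mol, 0.4 kcal/mol away, inside the margin.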